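Let us begin with the bonds. In `C[CH:3](C)[C:7](O)(O)[O:5][CH3:2]` three bonds change as drawn: C3-H2 forms, C7-C3 breaks, and C2-H2 breaks. Follow the atoms with me. C7 is the carbon that carries two hydroxyl groups, the isopropyl carbon C3 and the ether oxygen O5. O5 in turn holds the methyl carbon C2, and H2 is one of the hydrogens on C2.

What does the step do? H2 leaves C2 and ends on C3, while C3 lets go of C7. The isopropyl group departs with its new hydrogen as `CCC`. What stays is `O[C-:7](O)[O+:5]=[CH2:2]`, drawn with a positive formal charge on O5, a negative one on C7, and a double bond from O5 to C2.

How do the reacting atoms meet at the saddle point? Count them: H2, C2, O5, C7, C3. They form a ring of five atoms there.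

Now to the real subject of today. The saddle point and the minima on both sides of it were optimised at B3LYP-D3(BJ)/def2-SVP, and every other level is a single point on those geometries. Here are the questions to hold in your mind. How high is the barrier at the level of the geometries? What does it become when the dispersion term is left out? What does it become with the other functional and the other basis set?

You need a convention before any number means something: energies are given in electronic energy at B3LYP-D3(BJ)/def2-SVP in the gas phase, unless something else is named, and a barrier is counted from the minimum at the reactant end of the path.

Which barriers come out of this? The calculation gives them side by side: on the geometries optimised at B3LYP-D3(BJ)/def2-SVP, the saddle point's and those of the minima on both sides, the barrier in electronic energy above the minimum at the reactant end of the path in the gas phase comes to 88.4 kcal/mol at B3LYP/def2-SVP, 97.3 kcal/mol at M06-2X/def2-TZVP and 88.7 kcal/mol at B3LYP-D3(BJ)/def2-SVP.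

And where does the path end? At the level of the geometries the calculation gives a reaction energy of 75.7 kcal/mol in electronic energy between the minima at the two ends of the path at B3LYP-D3(BJ)/def2-SVP in the gas phase. Leaving out the dispersion term, it gives a reaction energy of 73.0 kcal/mol in electronic energy between the minima at the two ends of the path at B3LYP/def2-SVP//B3LYP-D3(BJ)/def2-SVP in the gas phase. With the other functional it gives a reaction energy of 82.3 kcal/mol in electronic energy between the minima at the two ends of the path at M06-2X/def2-TZVP//B3LYP-D3(BJ)/def2-SVP in the gas phase.

Now the shifts of the barrier, in the same order. For the dispersion term, at B3LYP-D3(BJ)/def2-SVP, in electronic energy, the D3(BJ) dispersion term moves the barrier, counted from the minimum at the reactant end of the path, by 0.3 kcal/mol, which counts as about the same. As for the change of functional and basis set, going from B3LYP-D3(BJ)/def2-SVP to M06-2X/def2-TZVP//B3LYP-D3(BJ)/def2-SVP, in electronic energy in the gas phase, raises the barrier, counted from the minimum at the reactant end of the path, by 8.5 kcal/mol.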